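`CO[C:9]1=[N:3][C@H:4](C2CC2)[CH2:8]1`

A methoxy group sits on C9 and a cyclopropyl group on C4 of the reactant, `CO[C:9]1=[N:3][C@H:4](C2CC2)[CH2:8]1`. C4 also bears one hydrogen and is the stereocentre of the molecule, while C8 is a methylene carbon with two hydrogens and no other group. The molecule contains a ring of four atoms, three carbons and one nitrogen, with one double bond in it, between a carbon and the nitrogen. Read around this ring, the sequence is C9, N3, C4, C8 and back to C9. The carbon with the methoxy group thus stands between the nitrogen and the methylene carbon, and the carbon with the cyclopropyl group stands between the nitrogen and the same methylene carbon.

In the reaction the ring opens: C8-C4 breaks. In the same step C8-C9 rises to a double bond, N3-C4 rises to a double bond, and C9-N3 drops to a single bond. The product, `[CH2:8]=[C:9](/[N:3]=[CH:4]/C1CC1)OC`, is an open chain that runs from C8 through C9 and N3 to C4, with two double bonds joined by the central single bond C9-N3. C8 is now the methylene end of the chain. The methoxy group stays on C9, which makes this end of the chain an enol ether. C4 is now the carbon of an imine, with its one hydrogen and the cyclopropyl group, and the three-membered ring of that group stands intact at the other end of the chain.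

For this reaction's class there is a card, counted over 41 reactions that we computed ourselves; as drawn, each is a four-electron ring opening of a 1-azetine, and each has a path that joins its two ends; all of them start from a 2-methoxy-1-azetine with a group at position 4. Energies are electronic energies at ωB97M-V/def2-TZVP//B3LYP-D3(BJ)/def2-SVP in the gas phase; a barrier counts from the minimum at the reactant end of the path. Eight of ten barriers of the card lie between 27.7 kcal/mol and 38.9 kcal/mol; the median is 34.8 kcal/mol. With each member left out in turn, the median of the others misses its barrier by 2.9 kcal/mol on the mean and comes within two kcal/mol for 54% of them. For this reaction the estimate, the median of the other members, is 34.8 kcal/mol. Its calculated barrier is 35.6 kcal/mol. Against the card's middle eight tenths this barrier lies inside the span. The estimate is 0.8 kcal/mol too low; this miss is smaller than the card's mean error, 2.9 kcal/mol. At the saddle point, for C8-C4 the card's middle eight tenths run from 2.12 Å to 2.17 Å, the card's estimate is 2.16 Å, the calculated length 2.15 Å. Judged by how far the bond changes have come, the transition state is central.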